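`[O:3]=[C:6]1[NH:2][CH:7]=[CH:8][CH2:9]1`

A: Two bonds have to break: C6-C9 breaks and C6-N2 breaks. Nothing new forms between atoms that were apart. The starting ring is `[O:3]=[C:6]1[NH:2][CH:7]=[CH:8][CH2:9]1`, a ring of five atoms in which the carbonyl carbon C6 is held by N2 on one side and by the methylene carbon C9 on the other.

B: So C6 leaves with O3 as `[O+:3]#[C-:6]`. What remains of the chain?

A: The four atoms N2, C7, C8 and C9, as `[H]/[N:2]=[CH:7]/[CH:8]=[CH2:9]`. In the drawing C9-C8 rises to a double bond, C8-C7 drops to a single bond, and C7-N2 rises to a double bond, while in the leaving fragment C6-O3 rises to a triple bond. The hydrogen on N2 stays where it is.

B: And the atoms that take part at the saddle point?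

A: There the reacting atoms form a ring of five atoms. The saddle point and the minima on both sides of it were optimised at B3LYP-D3(BJ)/def2-SVP; the other levels are single points on those geometries.

B: Then my questions are these. How high is the climb at the geometry's own level? How much of that number is the dispersion term? And where does the number go when functional and basis set are both exchanged?

A: A convention to begin with: unless something else is named, an energy here is an electronic energy at B3LYP-D3(BJ)/def2-SVP in the gas phase, and a barrier is counted from the minimum at the reactant end of the path.

B: Good. The geometry's own level, then.

A: For the loss of the carbonyl unit the calculation gives a barrier of 62.1 kcal/mol in electronic energy above the minimum at the reactant end of the path at B3LYP-D3(BJ)/def2-SVP in the gas phase.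

B: And the far end of the path, the two fragments?

A: There the calculation gives a reaction energy of 40.1 kcal/mol in electronic energy between the minima at the two ends of the path at B3LYP-D3(BJ)/def2-SVP in the gas phase.

B: Now the same functional with the dispersion term taken away.

A: On those geometries the calculation gives a barrier of 62.3 kcal/mol in electronic energy above the minimum at the reactant end of the path at B3LYP/def2-SVP//B3LYP-D3(BJ)/def2-SVP in the gas phase. For the fragments it gives a reaction energy of 38.7 kcal/mol in electronic energy between the minima at the two ends of the path at B3LYP/def2-SVP//B3LYP-D3(BJ)/def2-SVP in the gas phase.

B: What does that make of the dispersion term at this saddle point?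

A: According to the calculation, at B3LYP-D3(BJ)/def2-SVP, in electronic energy, the D3(BJ) dispersion term moves the barrier, counted from the minimum at the reactant end of the path, by 0.2 kcal/mol, which counts as about the same.

B: Next the other functional, with its own basis set.

A: The single points give a barrier of 62.7 kcal/mol in electronic energy above the minimum at the reactant end of the path at M06-2X/def2-TZVP//B3LYP-D3(BJ)/def2-SVP in the gas phase. The fragments come out with a reaction energy of 35.3 kcal/mol in electronic energy between the minima at the two ends of the path at M06-2X/def2-TZVP//B3LYP-D3(BJ)/def2-SVP in the gas phase.

B: And the shift of the barrier against the geometry's own level?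

A: By the calculation, going from B3LYP-D3(BJ)/def2-SVP to M06-2X/def2-TZVP//B3LYP-D3(BJ)/def2-SVP, in electronic energy in the gas phase, moves the barrier, counted from the minimum at the reactant end of the path, by 0.6 kcal/mol, which counts as about the same.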